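`C1CC1[C:1](C1CC1)=[S+:9][O-:2].C[C:3]#[C:8]Br`

Two bonds have to be made: C1-C8 and O2-C3. I read them off the step as drawn, `C1CC1[C:1](C1CC1)=[S+:9][O-:2].C[C:3]#[C:8]Br>>C[C:3]1=[C:8](Br)[C:1](C2CC2)(C2CC2)[S:9][O:2]1`. C1 carries two cyclopropyl groups and a double bond to S9. S9 bears the formal plus charge. O2, bonded to S9, bears the formal minus charge. On the other partner, C3 carries a methyl group and C8 a bromine. C1-S9 drops to a single bond. C8-C3 drops to a double bond. The product has a ring of five atoms: C1, C8, C3, O2 and S9, and it carries no formal charge.

As drawn, from left to right, this step is a 1,3-dipolar cycloaddition of a sulfine (a thiocarbonyl oxide) to an alkyne.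

At the saddle point the reacting atoms form a ring of five atoms. I pin down the geometry next. The saddle point and the minima on both sides were optimised at B3LYP-D3(BJ)/def2-SVP, in gas phase. Every other level I use is a single point on those geometries.

My questions are plain. How high is the barrier at the level of the geometry? What is the reaction energy there? How far do both numbers differ once I change the basis set, and how far once I change the functional as well?

I need a convention before any energy. Unless something else is named, an energy here is an electronic energy at B3LYP-D3(BJ)/def2-SVP in the gas phase, and a barrier is counted from the separated molecules.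

I start at home. The calculation gives a barrier of 13.2 kcal/mol in electronic energy above the separated molecules at B3LYP-D3(BJ)/def2-SVP in the gas phase. For the step as a whole I write down a reaction energy of -63.8 kcal/mol in electronic energy between the separate, relaxed molecules of the two sides at B3LYP-D3(BJ)/def2-SVP in the gas phase.

Now I change the basis set and hold the functional. This single point carries a barrier of 12.4 kcal/mol in electronic energy above the separated molecules at B3LYP-D3(BJ)/6-31G(d)//B3LYP-D3(BJ)/def2-SVP in the gas phase. Beside it I note a reaction energy of -61.9 kcal/mol in electronic energy between the separate, relaxed molecules of the two sides at B3LYP-D3(BJ)/6-31G(d)//B3LYP-D3(BJ)/def2-SVP in the gas phase. I set the barrier against my starting level. Set against B3LYP-D3(BJ)/def2-SVP, B3LYP-D3(BJ)/6-31G(d)//B3LYP-D3(BJ)/def2-SVP moves the barrier, counted from the separated molecules, by 0.9 kcal/mol, which counts as about the same, both in electronic energy in the gas phase.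

Now I keep that basis set and swap the functional. This single point carries a barrier of 16.5 kcal/mol in electronic energy above the separated molecules at M06-2X/6-31G(d)//B3LYP-D3(BJ)/def2-SVP in the gas phase. Beside it I note a reaction energy of -67.6 kcal/mol in electronic energy between the separate, relaxed molecules of the two sides at M06-2X/6-31G(d)//B3LYP-D3(BJ)/def2-SVP in the gas phase. One comparison remains for me to make. Set against B3LYP-D3(BJ)/def2-SVP, M06-2X/6-31G(d)//B3LYP-D3(BJ)/def2-SVP raises the barrier, counted from the separated molecules, by 3.2 kcal/mol, both in electronic energy in the gas phase. Outside that comparison, ωB97M-V/def2-TZVP, which benchmarks usually find more accurate, gives this step a barrier of 22.6 kcal/mol and a reaction energy of -54.6 kcal/mol on the same geometries.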